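`COC(=O)[C:8]1=[C:4](C(=O)C(F)(F)F)[O:10][C:1](=[O:3])[C:2]1=[O:9]`

On the ring as drawn, C8 carries the ester group and C4 carries the trifluoroacetyl group, with a double bond between C8 and C4. C1 and C2 are neighbouring carbonyl carbons, C1 bearing O3 and C2 bearing O9. O10 links C1 back to C4, which closes a ring of five atoms. Full step as drawn: `COC(=O)[C:8]1=[C:4](C(=O)C(F)(F)F)[O:10][C:1](=[O:3])[C:2]1=[O:9]>>COC(=O)[C:8]([C:4](C(=O)C(F)(F)F)=[O:10])=[C:2]=[O:9].[C-:1]#[O+:3]`.

The step drawn here, read from left to right, is a loss of carbon monoxide from a furan-2,3-dione to an alpha-oxoketene.

Two bonds break, O10-C1 and C1-C2, and C1 leaves with O3. O10-C4 rises to a double bond, C2-C8 rises to a double bond, C1-O3 rises to a triple bond, and C8-C4 drops to a single bond.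

The forecaster reasoned that C1-C2 joins two carbonyl carbons and should be the weaker link. It argued that breaking C1-C2 would leave negative character on C2 and, mistakenly, that this would spread across the ring onto C8 and into the ester group, when resonance could at most carry it to C4 and the trifluoroacetyl group. The forecaster judged that breaking O10-C1 first would be a far less comfortable option, with negative charge put on O10, but it was mistaken about that charge, which would be well stabilised as a conjugated enolate. The forecaster concluded that C1-C2 should stretch first and that O10-C1 should follow once the carbonyl fragment had largely detached. The forecaster pictured a path in two stages that would pass through one transition state. It expected that transition state to sit at a central point of the overall change. It reasoned that, on its earlier picture of charge spreading from C2, the ester and trifluoroacetyl groups should help carry the negative character, and that the gain of carbon monoxide should keep the cost of the climb in check.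

Now for the energies along the path: barriers are counted from the minimum at the reactant end of the path; unless something else is named they are given in electronic energy, in the gas phase, at B3LYP-D3(BJ)/def2-SVP. Note to self, bond orders are Wiberg bond orders in the IAO basis.

Looking at O10-C1 and C1-C2 on the climb, 26% into the stretch of the path in which the bonds change, the electronic energy at B3LYP-D3(BJ)/def2-SVP in the gas phase stands at 16.1 kcal/mol above the minimum at the reactant end of the path; O10-C1 is 1.89 Å long (bond order 0.41), C1-C2 is 1.78 Å long (0.66).

Where does the transition state lie? The transition state lies at 44% of the stretch of the path in which the bonds change. The blind forecast that the transition state would be central does not hold: judged by how far the bond changes have come, the transition state is late.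

The saddle point carries a barrier of 19.6 kcal/mol in electronic energy above the minimum at the reactant end of the path at B3LYP-D3(BJ)/def2-SVP in the gas phase. Right beside it sits a barrier of 19.9 kcal/mol in electronic energy above the minimum at the reactant end of the path at ωB97M-V/def2-TZVP//B3LYP-D3(BJ)/def2-SVP in the gas phase. On the height of that climb, the blind forecast of 27.0 kcal/mol for the barrier in electronic energy above the minimum at the reactant end of the path at B3LYP-D3(BJ)/def2-SVP in the gas phase was 7.4 kcal/mol too high.

Do O10-C1 and C1-C2 change together or one after the other? The blind forecast that C1-C2 would change before O10-C1 along the path does not hold: along the path O10-C1 changes before C1-C2. O10-C1 reaches half of its change at 22% of the stretch of the path in which the bonds change, and C1-C2 reaches half of its change at 42% of that stretch. As for the shape of the path, the blind forecast that the path would run in two stages does not hold: the path has a single stage.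

Once more O10-C1 and C1-C2: 75% into the stretch of the path in which the bonds change, the electronic energy at B3LYP-D3(BJ)/def2-SVP in the gas phase stands at 16.6 kcal/mol above the minimum at the reactant end of the path; O10-C1 is 2.36 Å long (bond order 0.09), C1-C2 is 2.44 Å long (0.12). The point at 75% of that stretch is not the path's end: its energy stands 6.7 kcal/mol above the minimum at the product end of the path. The calculation gives a 9.9 kcal/mol reaction energy in electronic energy between the minima at the two ends of the path at B3LYP-D3(BJ)/def2-SVP in the gas phase.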